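In `C/[N+:4]([CH2-:5])=[CH:7]/C.C[Se][CH:3]=[CH2:9]>>C[Se][C@H:3]1[CH2:5][N:4](C)[C@@H:7](C)[CH2:9]1`, the bonds to be made are C7-C9 and C5-C3. As drawn, from left to right, this step is a 1,3-dipolar cycloaddition of an azomethine ylide to an alkene. The ylide `[CH2-:5]/[N+:4](C)=[CH:7]\C` is a chain of three atoms: C5, N4 and C7. C5 is a methylene end with the formal negative charge; N4 has the formal positive charge and a methyl group; C7, joined to N4 by a double bond, has a methyl group and one hydrogen. The alkene `[CH2:9]=[CH:3][Se]C` has a methylseleno group and one hydrogen on C3, and C9 is its methylene end. The product `C[Se][C@@H:3]1[CH2:9][C@H:7](C)[N:4](C)[CH2:5]1` has no formal charges and contains a saturated ring of five atoms: N4, C5, C3, C9 and C7. No bond is gone outright on the product side: C7-N4 drops to a single bond, and C9-C3 drops to a single bond. C3 and C7 are stereocentres in the product as drawn. Each reaction energy is taken between the separate, relaxed molecules of the two sides; electronic energies in the gas phase are used throughout; the geometries come from B3LYP-D3(BJ)/def2-SVP and stay the same at both levels. The reaction energy of this step is -58.9 kcal/mol at B3LYP/def2-SVP, -67.2 kcal/mol at B3LYP-D3(BJ)/def2-SVP, a shift of -8.3 kcal/mol. For this class (449 counted steps), shifts run from -9.3 kcal/mol to -6.5 kcal/mol in eight cases of ten, with a median of -8.0 kcal/mol; among those counted, this step lies inside that span. For a further step in this class, its reaction energy at B3LYP/def2-SVP less 8.0 kcal/mol stands for the one at B3LYP-D3(BJ)/def2-SVP, usually to within 1.5 kcal/mol (how far that span reaches from its median); such a margin covers the move from one level to the other and says nothing of the error left at the second. This step by the rule: -58.9 kcal/mol less 8.0 kcal/mol comes to -66.9 kcal/mol; the value computed at B3LYP-D3(BJ)/def2-SVP is -67.2 kcal/mol, a gap of 0.3 kcal/mol, inside the margin.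

How often such an estimate holds was counted on some computed cases of the class; for further cases it may hold less often.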